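`O=[S:5]1(=O)[CH2:2][CH:7]=[CH:6][CH:8]=[C:3](c2ccc(Br)cc2)[CH2:4]1`

Let us look at what is drawn around the sulfur. S5 sits in a seven-membered ring and carries two oxygens. Its two ring neighbours are the methylene carbons C2 and C4. C2 is joined to C7, one end of the double bond to C6. C4 is joined to C3, which bears the para-bromophenyl group and a double bond to C8. C6 and C8 are linked by a single bond, so the ring holds a diene running from C7 round to C3.

We write the step out in full: `O=[S:5]1(=O)[CH2:2][CH:7]=[CH:6][CH:8]=[C:3](c2ccc(Br)cc2)[CH2:4]1>>O=[S:5]=O.Brc1ccc([C:3](/[CH:8]=[CH:6]\[CH:7]=[CH2:2])=[CH2:4])cc1`.

The step drawn here, read from left to right, is a cheletropic loss of sulfur dioxide from a 2,7-dihydrothiepine 1,1-dioxide to a hexa-1,3,5-triene whose middle double bond is cis along the chain.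

Reading the two sides, C2-S5 and C4-S5 break, and the sulfur leaves with its two oxygens. Along the chain, C2-C7 rises to a double bond, C6-C8 rises to a double bond and C3-C4 rises to a double bond. C7-C6 drops to a single bond and C8-C3 drops to a single bond.

How high is the climb, and where does it end? The forecaster reasoned that the two carbon-sulfur bonds break in one concerted event with no symmetry penalty. It argued that the growing conjugation along the chain should ease the climb. It expected the bromophenyl group on C3 to delocalise the character building at C3 and C4. It thought sulfur dioxide a very good leaving group. The forecaster concluded that the barrier should lie below that of a five-membered sulfone.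

For the whole step, the forecaster assumed that the product side should lie above the reactant. It reasoned that losing two carbon-sulfur sigma bonds should cost more than the new carbon-carbon pi bonds and free sulfur dioxide pay back. It expected the extended conjugation to offset part of that cost.

Now we turn to the calculation. Energies are given in electronic energy at ωB97M-V/def2-TZVP//B3LYP-D3(BJ)/def2-SVP in the gas phase, unless something else is named, and a barrier is counted from the reactant at its lowest located minimum. The saddle point comes out with a barrier of 38.1 kcal/mol in electronic energy above the reactant at its lowest located minimum at ωB97M-V/def2-TZVP//B3LYP-D3(BJ)/def2-SVP in the gas phase. The blind forecast of 26.0 kcal/mol for the barrier in electronic energy above the reactant at its lowest located minimum at ωB97M-V/def2-TZVP//B3LYP-D3(BJ)/def2-SVP in the gas phase was 12.1 kcal/mol too low.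

The count can also begin elsewhere, and the calculation then reports a barrier of 38.1 kcal/mol in electronic energy above the minimum at the reactant end of the path at ωB97M-V/def2-TZVP//B3LYP-D3(BJ)/def2-SVP in the gas phase.

Next we keep the structures and change the method. The barrier in electronic energy above the reactant at its lowest located minimum in the gas phase, always with the saddle point and the minima on both sides as optimised at B3LYP-D3(BJ)/def2-SVP, comes to 21.2 kcal/mol at B3LYP-D3(BJ)/def2-SVP, 31.7 kcal/mol at ωB97X-D/def2-SVP, 36.9 kcal/mol at ωB97X-D/def2-TZVP and 38.1 kcal/mol at ωB97M-V/def2-TZVP. Two shifts go on the board. Set against B3LYP-D3(BJ)/def2-SVP, ωB97X-D/def2-SVP//B3LYP-D3(BJ)/def2-SVP raises the barrier, counted from the reactant at its lowest located minimum, by 10.5 kcal/mol, both in electronic energy in the gas phase. Set against B3LYP-D3(BJ)/def2-SVP, ωB97X-D/def2-TZVP//B3LYP-D3(BJ)/def2-SVP raises the barrier, counted from the reactant at its lowest located minimum, by 15.7 kcal/mol, both in electronic energy in the gas phase.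

Continuum solvent comes last. Going from the gas phase to a conductor-like polarizable continuum model of toluene at B3LYP-D3(BJ)/def2-SVP, in electronic energy, moves the barrier, counted from the reactant at its lowest located minimum, by 0.4 kcal/mol, which counts as about the same. Going from the gas phase to the SMD (solvation model based on density) continuum model of toluene at B3LYP-D3(BJ)/def2-SVP, in electronic energy, moves the barrier, counted from the reactant at its lowest located minimum, by 0.4 kcal/mol, which counts as about the same. Going from the gas phase to a conductor-like polarizable continuum model of acetonitrile at B3LYP-D3(BJ)/def2-SVP, in electronic energy, moves the barrier, counted from the reactant at its lowest located minimum, by 0.6 kcal/mol, which counts as about the same. Going from the gas phase to the SMD (solvation model based on density) continuum model of acetonitrile at B3LYP-D3(BJ)/def2-SVP, in electronic energy, moves the barrier, counted from the reactant at its lowest located minimum, by 0.7 kcal/mol, which counts as about the same.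

Now we look at where the step leads. The path ends with a reaction energy in electronic energy between the minima at the two ends of the path at ωB97M-V/def2-TZVP//B3LYP-D3(BJ)/def2-SVP in the gas phase that comes to 21.3 kcal/mol. The board also takes a reaction energy in electronic energy between the minima at the two ends of the path at B3LYP-D3(BJ)/def2-SVP in the gas phase that comes to 10.5 kcal/mol. We add a reaction energy in electronic energy between the separate, relaxed molecules of the two sides at ωB97M-V/def2-TZVP//B3LYP-D3(BJ)/def2-SVP in the gas phase that comes to 23.4 kcal/mol. The blind forecast of 8.0 kcal/mol for the reaction energy in electronic energy between the separate, relaxed molecules of the two sides at ωB97M-V/def2-TZVP//B3LYP-D3(BJ)/def2-SVP in the gas phase was 15.4 kcal/mol too low.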